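`Fc1cc(F)cc([C@H:3]([CH2:7][CH:8]=[CH2:6])[CH:5]=[CH2:2])c1>>Fc1cc(F)cc(/[CH:3]=[CH:5]\[CH2:2][CH2:6][CH:8]=[CH2:7])c1`

`O=[N+]([O-])[C@H:3]([CH2:7][CH:8]=[CH2:6])[CH:5]=[CH2:2]>>O=[N+]([O-])/[CH:3]=[CH:5]\[CH2:2][CH2:6][CH:8]=[CH2:7]`

One class holds both reactions shown: taken from left to right as drawn, either one is a Cope rearrangement.

The same six labelled carbon atoms carry the change in both reactions. On the left-hand side of the 3,5-difluorophenyl member and of the nitro member stands an open chain running C2, C5, C3, C7, C8, C6, with a double bond at each end and a stereocentre at C3. On the right-hand side of each stands an open chain running C3, C5, C2, C6, C8, C7, again with a double bond at each end; C3 is no stereocentre there, and the double bond at C3 is drawn cis. C6-C2 forms and C7-C3 breaks. C8-C7 rises to a double bond, and so does C3-C5. C6-C8 drops to a single bond, and so does C5-C2. The one group that is changed is the substituent on C3: a 3,5-difluorophenyl group, joined through a ring carbon, in the 3,5-difluorophenyl member, and a nitro group, joined through nitrogen, in the nitro member. On the left-hand side it sits directly on an atom whose bonds change, C3, one end of the bond that breaks. On the right-hand side it sits on that same atom, now one end of a double bond, while the bond that forms lies further off, beyond C5.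

A difference of 1.0 kcal/mol or less is too close to call; above that, the lower reaction energy is the more negative or less positive one; only the level changes; the reaction energies stay electronic and in the gas phase; for both members the reaction energy is taken between the reactant and the product, each at its lowest located minimum, right-hand side less left-hand side; the structures of reactants and products were optimised once, at B3LYP-D3(BJ)/def2-SVP, and both levels use them.

For the reaction energy at B3LYP-D3(BJ)/def2-SVP the calculation returns -4.2 kcal/mol for the 3,5-difluorophenyl member and 0.7 kcal/mol for the nitro member; the difference comes to 4.9 kcal/mol, and the lower value belongs to the 3,5-difluorophenyl member.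

The 3,5-difluorophenyl member has a reaction energy of -3.3 kcal/mol at B3LYP-D3(BJ)/def2-TZVP, the nitro member one of 1.4 kcal/mol; the 3,5-difluorophenyl member's reaction energy is the lower of the two, by 4.7 kcal/mol.

The difference, the nitro member's reaction energy less the 3,5-difluorophenyl member's, is what a formal exchange would cost or give: the nitro member's reaction forwards together with the 3,5-difluorophenyl member's backwards.

Between B3LYP-D3(BJ)/def2-SVP and B3LYP-D3(BJ)/def2-TZVP the shifts in reaction energy are +0.9 kcal/mol for the 3,5-difluorophenyl member, +0.7 kcal/mol for the nitro member; the difference between the two changes by 0.2 kcal/mol, from +4.9 kcal/mol to +4.7 kcal/mol.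

From 192 reactions of this class 249 pairs were formed and counted: signs aside, the median is 0.5 kcal/mol for a reaction energy's shift and 0.5 kcal/mol for a difference's change, and 0.9 kcal/mol bounds the change in eight pairs out of ten; for the 184 pairs that can be ranked at B3LYP-D3(BJ)/def2-SVP, the ranking at B3LYP-D3(BJ)/def2-TZVP is the same in 166, reversed in none and too close to call in 18; that count includes this pair.

Looking ahead to the next pair of this class, estimate the difference at B3LYP-D3(BJ)/def2-TZVP by the one at B3LYP-D3(BJ)/def2-SVP; eight times out of ten the two lie within 0.9 kcal/mol; the ranking is kept in 166 of 184 ranked pairs; single reaction energies are shifted no more than differences in this class: 0.5 kcal/mol against 0.5 kcal/mol in the median; agreement between the two settings is counted; the accuracy of either level is a separate matter.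

For this pair the rule is off by 0.2 kcal/mol, a miss within the 0.9 kcal/mol that covers eight pairs in ten; the ranking is the same both times: the 3,5-difluorophenyl member lies lower at B3LYP-D3(BJ)/def2-SVP and at B3LYP-D3(BJ)/def2-TZVP.

How often such an estimate holds was counted on some computed cases of the class; for further cases it may hold less often.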